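Notes to self, boron on a five-membered ring. Start with the drawing: `C[B:3](C)[C@@H:2]1[CH:7]=[CH:4][CH:8]=[C:6]1c1ccc(F)cc1>>C[B:3](C)[C@:6]1(c2ccc(F)cc2)[CH:2]=[CH:7][CH:4]=[CH:8]1`. On the left, C2 is the one saturated ring carbon. It carries a hydrogen and the boron B3, and B3 has two methyl groups as its other substituents. On one side of C2 sits C6, a ring carbon with the para-fluorophenyl group on it and a double bond to C8. C6 has no hydrogen: its neighbours are C2, C8 and the aryl carbon. On the other side of C2 sits C7, double-bonded to C4. C4 and C8 are joined by a single bond, so the ring runs C2, C7, C4, C8, C6 and back to C2: five carbons, two double bonds, one saturated corner. C7, C4 and C8 each carry one hydrogen, on both sides of the arrow.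

On the right, the boron sits one atom along the ring. C2 and C6 are direct ring neighbours, so B3 has only shifted to the adjacent carbon. C6 is now the saturated corner, with four single bonds: to B3, the aryl carbon, C2 and C8. C2 keeps its hydrogen and has become an alkene carbon. So B3-C6 forms and B3-C2 breaks. The double bonds have to shift as well: C2-C7 rises to a double bond, C8-C4 rises to a double bond, C6-C8 drops to a single bond and C4-C7 drops to a single bond. The ring stays five-membered, and the methyl groups and the aryl group stay as drawn. What I want from the calculation is the height of the saddle point between these two structures.

Each number in a solvent rests on single points at the gas-phase geometries, in electronic energy at B3LYP-D3(BJ)/def2-SVP, and is set against the gas phase; the barrier is counted from the minimum at the reactant end of the path; up to 0.5 kcal/mol counts as about the same. The calculation finds a barrier of 9.6 kcal/mol in the gas phase for this shift. In acetonitrile the conductor-like model raises the barrier by 0.2 kcal/mol and SMD raises it by 0.5 kcal/mol: both count as about the same as in the gas phase. In toluene the conductor-like model raises the barrier by 0.1 kcal/mol and SMD raises it by 0.3 kcal/mol: both count as about the same as in the gas phase. Acetonitrile and toluene leave the barrier about where the other does, 0.1 kcal/mol apart, both in the conductor-like model. The charges are IAO charges. The labelled atoms as drawn are the boron B3 and the ring carbons C2, C7, C4, C8 and C6, where B3-C6 forms, B3-C2 breaks, C2-C7 rises to a double bond, C8-C4 rises to a double bond, C6-C8 drops to a single bond and C4-C7 drops to a single bond. The labelled atoms bear 0.12 e less charge, whatever its sign, at the transition state than at the reactant end of the path. In every 100 steps computed alike whose labelled atoms bear over 0.10 e less charge, signs aside, at the transition state, acetonitrile in the conductor-like model lowers the barrier in 31, raises it in 34 and leaves it about the same in 35: this step belongs to the 35 with about the same barrier; in SMD acetonitrile leaves this step's barrier about the same.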